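The reaction is drawn as `FC(F)(F)[C:7]#[N+:9][S-:5].CC[C:2](C1CC1)=[O:3]>>CC[C@@:2]1(C2CC2)[C:7](C(F)(F)F)=[N:9][S:5][O:3]1`. On the left stands the nitrile sulfide: C7 carries a trifluoromethyl group and is joined by a triple bond to N9, which bears the positive formal charge, and N9 is bonded to S5, which bears the negative one. In the other partner, C2 is the carbonyl carbon; it carries an ethyl group and a cyclopropyl ring, holds no hydrogen, and is double-bonded to O3. As drawn, from left to right, this step is a 1,3-dipolar cycloaddition of a nitrile sulfide to a carbonyl group. This way round is computed here as a rival to the other one; whether partners of these two kinds take it in an experiment is not said here.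

The drawing names the two bonds that form: C7-C2 joins the carbon end of the nitrile sulfide to the carbonyl carbon, and S5-O3 joins its sulfur end to the carbonyl oxygen. C2-O3 drops to a single bond, and C7-N9 stands as a double bond on the right-hand side. The product `CC[C@:2]1(C2CC2)[O:3][S:5][N:9]=[C:7]1C(F)(F)F` holds a new five-membered ring beside the three-membered one. Read round that ring from C2, the atoms are C7, N9, S5 and O3, and O3 is bonded back to C2. C2 now bears four different groups: O3, C7, the ethyl group and the cyclopropyl ring; C7 keeps the trifluoromethyl group.

For the energies that come next, barriers are counted from the complex of the two partners; unless something else is named they are given in electronic energy, in the gas phase, at B3LYP-D3(BJ)/def2-SVP. By bond order is meant the Wiberg bond order in the IAO basis. Along the path the bonds change in one stage. C7 and C2 on one side, S5 and O3 on the other, are the pairs of atoms to watch on the climb. 26% into the stretch of the path in which the bonds change, the electronic energy at B3LYP-D3(BJ)/def2-SVP in the gas phase stands at 14.7 kcal/mol above the complex of the two partners; C7-C2 is 2.26 Å long (bond order 0.17), S5-O3 is 2.56 Å long (0.11).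

Where does the transition state lie along this path? The transition state comes at 47% of the stretch of the path in which the bonds change. How high is the barrier at that point? The climb comes out as an 18.7 kcal/mol barrier in electronic energy above the complex of the two partners at B3LYP-D3(BJ)/def2-SVP in the gas phase. Beside it stands a 19.0 kcal/mol barrier in electronic energy above the complex of the two partners at ωB97M-V/def2-TZVP//B3LYP-D3(BJ)/def2-SVP in the gas phase. How far have the two forming bonds come at the transition state? The two forming bonds have made 39% of their change in bond order at the transition state, on average: by that measure (under 40% early, over 60% late) it is early; where it lies on the way, in per cent of the stretch, is another measure.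

Beyond the transition state, the bonds to look at are again C7-C2 and S5-O3. 97% into the stretch of the path in which the bonds change, the electronic energy at B3LYP-D3(BJ)/def2-SVP in the gas phase stands at 4.1 kcal/mol below the complex of the two partners; C7-C2 is 1.58 Å long (bond order 0.92), S5-O3 is 1.93 Å long (0.77). The point at 97% of that stretch is not the path's end: its energy stands 9.1 kcal/mol above the minimum at the product end of the path. The calculation gives a reaction energy of -13.2 kcal/mol in electronic energy between the minima at the two ends of the path at B3LYP-D3(BJ)/def2-SVP in the gas phase. This step's reaction energy is better taken from ωB97M-V/def2-TZVP, which on the same geometries gives -28.0 kcal/mol.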